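Here is the step on the board today: `CO[C:2]([CH:8]=[CH2:4])=[CH2:1].N#C/[CH:3]=[CH:6]/Cl>>CO[C:2]1=[CH:8][CH2:4][C@@H:6](Cl)[C@H:3](C#N)[CH2:1]1`. As drawn, from left to right, this step is a Diels-Alder reaction. Which bonds have to be made? You can read two off the labels: C4-C6 forms and C1-C3 forms, each a new single bond between carbons that start in different molecules. What is gone on the product side? No atom leaves and no bond breaks outright, but you lose three double bonds: C4-C8 drops to a single bond, C2-C1 drops to a single bond, and C6-C3 drops to a single bond. C8-C2, the single bond in the middle of the diene, rises to a double bond. Now the molecules. On the left you have a four-carbon diene, with C1, C2, C8 and C4 in a row, C1 and C4 as its methylene ends, and a methoxy group on C2. Its partner is a two-carbon alkene, drawn trans across C6-C3, with a cyano group on C3 and a chlorine on C6. On the right stands a single molecule, a ring of six carbons running C1, C2, C8, C4, C6, C3 and back to C1. C1 and C4 are its two ring methylene carbons. C3 and C6 each carry one hydrogen, and the drawing gives a defined configuration at both. By reaction energy is meant the difference between the separate, relaxed molecules of the two sides; the comparison is of electronic energies in the gas phase; one set of geometries, optimised at B3LYP-D3(BJ)/def2-SVP, serves both levels. This step's reaction energy is -48.3 kcal/mol at B3LYP-D3(BJ)/def2-SVP and -41.0 kcal/mol at B3LYP-D3(BJ)/def2-TZVP, a shift of +7.3 kcal/mol. Among the 4,069 steps counted for this class, the median shift is +7.6 kcal/mol, with eight of ten between +5.0 kcal/mol and +8.9 kcal/mol; this step, one of those counted, lies inside that span. With a further step of this class in hand, the estimate of the reaction energy at B3LYP-D3(BJ)/def2-TZVP is the value at B3LYP-D3(BJ)/def2-SVP plus 7.6 kcal/mol, with a margin of 2.6 kcal/mol, as far as that span reaches from the median; that margin is on the change of level alone. On this step: -48.3 kcal/mol plus 7.6 kcal/mol gives -40.7 kcal/mol; at B3LYP-D3(BJ)/def2-TZVP the calculation gives -41.0 kcal/mol; the difference, 0.3 kcal/mol, is inside the margin. B3LYP-D3(BJ)/def2-TZVP puts this step's reaction energy too high: on the same geometries ωB97M-V/def2-TZVP gives -49.8 kcal/mol.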